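`CC(C)(c1ccco1)[C:5]#[CH:8].C[BH:6]C>>CC(C)(c1ccco1)[C:5](=[CH2:8])[B:6](C)C`

`CCC(C)(C)[C:5]#[CH:8].C[BH:6]C>>CCC(C)(C)[C:5](=[CH2:8])[B:6](C)C`

Taken from left to right as drawn, the one reaction is a hydroboration of an alkyne by a free monomeric borane, boron and hydrogen adding to one side over four centres and so is the other.

Both reactions share one borane, dimethylborane, and one set of reacting atoms: C5 and C8 of a terminal alkyne, B6 and H6 of the borane. The left-hand side of the 2-furyl member holds two separate molecules, the alkyne and the borane, and the left-hand side of the ethyl member likewise. The right-hand side of each member is a single molecule, an alkene with a methylene end at C8 and a dimethylboryl group on C5. In both members the right-hand side has two bonds that the left-hand side lacks: C5-B6 and C8-H6. The bond B6-H6 is gone. C5-C8 is drawn as a triple bond on the left-hand side and as a double bond on the right-hand side. The one group that is changed is a 2-furyl ring in the 2-furyl member and an ethyl group in the ethyl member. On each side of each reaction, this group stands on the quaternary carbon attached to C5, one atom further off than the atoms whose bonds change.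

One definition serves both members: right-hand side less left-hand side, taken between the separate, relaxed molecules of the two sides; the level B3LYP-D3(BJ)/def2-SVP and electronic energy are common to the four reaction energies; the four numbers rest on the structures optimised in the gas phase; a difference of 1.0 kcal/mol or less is too close to call; above that, the lower reaction energy is the more negative or less positive one.

For the reaction energy in the gas phase the calculation returns -51.7 kcal/mol for the 2-furyl member and -47.7 kcal/mol for the ethyl member; the two differ by 4.0 kcal/mol, with the 2-furyl member the lower.

The 2-furyl member's reaction energy in a conductor-like polarizable continuum model of acetonitrile amounts to -50.2 kcal/mol, the ethyl member's to -45.6 kcal/mol, so that the 2-furyl member lies 4.6 kcal/mol lower.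

The difference, the ethyl member's reaction energy less the 2-furyl member's, is itself a reaction energy: that of a formal exchange, the ethyl member's reaction run forwards and the 2-furyl member's run backwards.

As the medium changes, the 2-furyl member's reaction energy shifts by +1.5 kcal/mol, the ethyl member's by +2.1 kcal/mol; the difference reads +4.0 kcal/mol in the gas phase and +4.6 kcal/mol in the conductor-like model of acetonitrile and so changes by 0.6 kcal/mol.

For this class the count runs over 75 pairs, which draw on 50 reactions: signs aside, the median is 2.0 kcal/mol for a reaction energy's shift and 0.2 kcal/mol for a difference's change, and 0.5 kcal/mol bounds the change in eight pairs out of ten; a lower member is named in the gas phase in 50 pairs; in the conductor-like model of acetonitrile that member stays lower in 48, gives way in none, and the call is too close in 2; this pair was itself counted.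

For a pair of the class that was not counted, the difference in the conductor-like model of acetonitrile can be put equal to the one in the gas phase, a rule that is off by 0.5 kcal/mol or less eight times out of ten; in 48 of the 50 ranked pairs the lower member stays the same; for a single reaction energy the median shift is 2.0 kcal/mol, two times the difference's 0.2 kcal/mol or more; the accuracy of the continuum model is not what these counts test.

This pair: a change of 0.6 kcal/mol in the difference, outside the 0.5 kcal/mol that covers eight pairs in ten; in the gas phase as in the conductor-like model of acetonitrile, the lower reaction energy belongs to the 2-furyl member.

How often such an estimate holds was counted on some computed cases of the class; for further cases it may hold less often.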